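Start with the nitrile sulfide `CCC[C:1]#[N+:7][S-:2]`. It offers a chain of three atoms, C1, N7 and S2. C1 carries a propyl chain and is joined to N7 by a triple bond. N7 bears the formal positive charge. S2 stands at the end of the chain, bears the formal negative charge and has no substituent. The partner is the alkyne `[CH:9]#[C:5]c1ccncc1`. Its two carbons differ: C5 carries a pyridyl ring, and C9 carries a hydrogen.

Which bonds can form? Two new bonds close a five-membered ring, and the alkyne can meet the three-atom chain in two ways. On the path named substituted carbon at carbon, C1-C5 forms and S2-C9 forms. This gives `CCC[c:1]1[n:7][s:2][cH:9][c:5]1-c1ccncc1`, with the propyl chain and the pyridyl ring on adjacent ring carbons. On the path named substituted carbon at sulfur, C1-C9 forms and S2-C5 forms. This gives `CCC[c:1]1[cH:9][c:5](-c2ccncc2)[s:2][n:7]1`, with the pyridyl ring on the carbon next to sulfur. On both paths, C1-N7 and C5-C9 are drawn as triple bonds in the reactants and become bonds of the new ring.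

What might one pick from the structures alone? The forecaster reasoned that joining C1 to C5 would force the propyl chain and the pyridyl ring past each other in the transition state. It reasoned that a large soft sulfur terminus with long bonds would tolerate a substituent on its carbon far better. The forecaster argued that the pyridyl ring would make the alkyne the electron-poor partner and that the dipole would donate through its sulfur end. It thought that C9 would carry the larger coefficient in the accepting orbital of the alkyne and, mistakenly, that it would pair well with an electrophilic C1, whereas orbital matching pairs such a carbon with the donating end, S2. From that mistaken pairing, it reasoned that S2 would then engage C5 and that the pyridyl ring would stabilise the charge developing there. The forecaster judged that both arguments would point the same way. The forecaster expected that the substituted carbon at sulfur path would have the lower barrier by a clear margin.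

Energies are given in electronic energy at ωB97M-V/def2-TZVP//B3LYP-D3(BJ)/def2-SVP in the gas phase, unless something else is named, and a barrier is counted from the separated molecules. On the order of the two barriers, the blind forecast that the substituted carbon at sulfur path would have the lower barrier does not hold: the barrier in electronic energy above the separated molecules at ωB97M-V/def2-TZVP//B3LYP-D3(BJ)/def2-SVP in the gas phase on the substituted carbon at carbon path, 8.4 kcal/mol, is lower than that on the substituted carbon at sulfur path, 10.9 kcal/mol. The blind forecast of 2.5 kcal/mol for the gap by which the substituted carbon at sulfur path would lie below the other, both barriers taken in electronic energy above the separated molecules at ωB97M-V/def2-TZVP//B3LYP-D3(BJ)/def2-SVP in the gas phase, came out 5.0 kcal/mol too large.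

What do the two saddle points look like? Each has two distances to read, one at C1 and one at S2. On the path that joins C1 to C5, the optimised structure has C1-C5 at 2.41 Å and S2-C9 at 2.51 Å at the transition state of the substituted carbon at carbon path. The other saddle point places C1-C9 at 2.23 Å and S2-C5 at 2.91 Å at the transition state of the substituted carbon at sulfur path.

With both geometries in view, the two paths can be set side by side. The substituted carbon at carbon path is favoured over the substituted carbon at sulfur path, of the paths computed: the barrier in electronic energy above the separated molecules at ωB97M-V/def2-TZVP//B3LYP-D3(BJ)/def2-SVP in the gas phase of the substituted carbon at carbon path lies 2.5 kcal/mol below that of the substituted carbon at sulfur path.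

What of the products? The two hold the same atoms and the same two substituents, placed differently on the new ring. Between the two sides of each reaction, the reaction energy in electronic energy between the separate, relaxed molecules of the two sides at ωB97M-V/def2-TZVP//B3LYP-D3(BJ)/def2-SVP in the gas phase on the substituted carbon at sulfur path, -85.0 kcal/mol, and that on the substituted carbon at carbon path, -84.9 kcal/mol, are about the same.

The next question concerns the bonds at the saddle points. By bond order is meant the Wiberg bond order in the IAO basis, at B3LYP-D3(BJ)/def2-SVP. The transition state is early in both paths, and the two paths are about the same in the mean share of their change in bond order that the two forming bonds have made and the synchronicity, all at the transition state.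

A final pair of barriers comes from the method that gave the geometries: the barrier in electronic energy above the separated molecules at B3LYP-D3(BJ)/def2-SVP in the gas phase on the substituted carbon at carbon path, 4.0 kcal/mol, is lower than that on the substituted carbon at sulfur path, 5.3 kcal/mol.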